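We begin with the bonds to be made, and the drawing shows them: `C=CC[N+:1](=[CH2:2])[O-:6].CC(C)O[CH:9]=[CH2:3]>>C=CC[N:1]1[CH2:2][C@H:9](OC(C)C)[CH2:3][O:6]1`. Two bonds form, C2-C9 and O6-C3. C2-N1 drops to a single bond, and C9-C3 drops to a single bond. Let us read the partners. The methylene carbon C2 is bonded to N1, which also carries O6 and the allyl group. C9 carries the isopropoxy group, and C3 is the methylene end of the alkene. In the product, N1, C2, C9, C3 and O6 make a ring of five atoms.

As drawn, from left to right, this step is a 1,3-dipolar cycloaddition of a nitrone to an alkene.

We optimise the saddle point and the minima on both sides at B3LYP-D3(BJ)/def2-SVP, in the gas phase. At the saddle point the reacting atoms form a ring of five atoms, and the arrangement is endo. Now we have three questions on the board. How high is this saddle point? What energy separates the two sides? And how far do those numbers differ when we apply other levels to these structures?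

To fix our terms: unless something else is named, an energy here is an electronic energy at B3LYP-D3(BJ)/def2-SVP in the gas phase and a barrier is counted from the separated molecules. The calculation gives an 11.4 kcal/mol barrier above the separated molecules, in electronic energy at B3LYP-D3(BJ)/def2-SVP in the gas phase. For the two sides of the step we have a -28.3 kcal/mol reaction energy between the separate, relaxed molecules of the two sides, in electronic energy at B3LYP-D3(BJ)/def2-SVP in the gas phase.

Every other level is a single point on these structures. We keep the basis set for the moment, and the step shows a 19.2 kcal/mol barrier above the separated molecules, in electronic energy at B3LYP/def2-SVP//B3LYP-D3(BJ)/def2-SVP in the gas phase. Its two sides are separated by a -21.5 kcal/mol reaction energy between the separate, relaxed molecules of the two sides, in electronic energy at B3LYP/def2-SVP//B3LYP-D3(BJ)/def2-SVP in the gas phase. How large is the shift? From B3LYP-D3(BJ)/def2-SVP to B3LYP/def2-SVP//B3LYP-D3(BJ)/def2-SVP the barrier, counted from the separated molecules, rises by 7.8 kcal/mol; both barriers are in electronic energy in the gas phase.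

Now we change the basis set, and the board reads an 18.5 kcal/mol barrier above the separated molecules, in electronic energy at B3LYP/6-31G(d)//B3LYP-D3(BJ)/def2-SVP in the gas phase. Beside it we write a -24.3 kcal/mol reaction energy between the separate, relaxed molecules of the two sides, in electronic energy at B3LYP/6-31G(d)//B3LYP-D3(BJ)/def2-SVP in the gas phase. Again we ask for the shift. From B3LYP-D3(BJ)/def2-SVP to B3LYP/6-31G(d)//B3LYP-D3(BJ)/def2-SVP the barrier, counted from the separated molecules, rises by 7.1 kcal/mol; both barriers are in electronic energy in the gas phase.

Next we take the basis set of the optimisation again, with another functional, and find a 13.9 kcal/mol barrier above the separated molecules, in electronic energy at ωB97X-D/def2-SVP//B3LYP-D3(BJ)/def2-SVP in the gas phase. For the two sides we note a -34.8 kcal/mol reaction energy between the separate, relaxed molecules of the two sides, in electronic energy at ωB97X-D/def2-SVP//B3LYP-D3(BJ)/def2-SVP in the gas phase. What is the shift this time? From B3LYP-D3(BJ)/def2-SVP to ωB97X-D/def2-SVP//B3LYP-D3(BJ)/def2-SVP the barrier, counted from the separated molecules, rises by 2.5 kcal/mol; both barriers are in electronic energy in the gas phase.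

One more entry remains, with a new functional and a new basis set, and it carries a 16.5 kcal/mol barrier above the separated molecules, in electronic energy at M06-2X/6-311+G(d,p)//B3LYP-D3(BJ)/def2-SVP in the gas phase. Its entry for the two sides is a -32.3 kcal/mol reaction energy between the separate, relaxed molecules of the two sides, in electronic energy at M06-2X/6-311+G(d,p)//B3LYP-D3(BJ)/def2-SVP in the gas phase. And the shift here? From B3LYP-D3(BJ)/def2-SVP to M06-2X/6-311+G(d,p)//B3LYP-D3(BJ)/def2-SVP the barrier, counted from the separated molecules, rises by 5.1 kcal/mol; both barriers are in electronic energy in the gas phase.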